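`C=[C:8]([C:3](N)=O)/[C:1](N)=[CH:4]\C`

Let us start with the ring of four atoms in which everything happens: C3, C4, C1 and C8. We draw the reactant on the left of the board, `C=[C:8]([C:3](N)=O)/[C:1](N)=[CH:4]\C`, and the product on the right, `C=[C:8]=[C:1](N)[C@@H:4](C)[C:3](N)=O`. In the reactant the amide carbon C3 hangs on C8, and C8 also carries a terminal methylene group by a double bond. C8 is joined to C1, which bears an amino group, and C1 is double-bonded to C4, the carbon with the methyl group.

Now we read off what has to happen. The amide group leaves C8 and ends up on C4. So C3-C4 forms and C3-C8 breaks. In the drawing C1-C4 drops to a single bond, and C1-C8 rises to a double bond. C8 then holds two double bonds, one on each side, and C4 becomes a stereocentre bearing hydrogen, methyl, the amide carbon and C1.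

That leaves us with questions. Where on the path does the transition state lie? Do the new bond and the old bond of the amide carbon change together or one after the other? And how high is the climb?

We need two conventions on the board as we walk along. For the energies: unless something else is named, an energy here is an electronic energy at B3LYP-D3(BJ)/def2-SVP in the gas phase, and a barrier is counted from the minimum at the reactant end of the path. For the bonding, by bond order is meant the Wiberg bond order in the IAO basis.

We begin the walk on the reactant side and keep our eyes on the amide carbon, asking how it stands toward each of its two partners. In the calculation, at 25% of the stretch of the path in which the bonds change the electronic energy at B3LYP-D3(BJ)/def2-SVP in the gas phase is 56.6 kcal/mol above the minimum at the reactant end of the path, with C3-C4 at 2.13 Å (bond order 0.25), C3-C8 at 1.54 Å (0.91).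

What do we look at next? The same two distances, but now on the product side of the path, where the question is what remains between the amide carbon and its old partner. There, at 97% of that stretch the energy is 49.2 kcal/mol, with C3-C4 at 1.55 Å (bond order 0.92), C3-C8 at 2.27 Å (0.10).

Between these two points lies the top, and we want its place. The computed path tells us that the transition state comes at 57% of the stretch of the path in which the bonds change.

Now the height of the climb. The path's own top corresponds to a 70.9 kcal/mol barrier in electronic energy above the minimum at the reactant end of the path at B3LYP-D3(BJ)/def2-SVP in the gas phase. A single-point energy on the same geometries yields a 70.0 kcal/mol barrier in electronic energy above the minimum at the reactant end of the path at ωB97M-V/def2-TZVP//B3LYP-D3(BJ)/def2-SVP in the gas phase.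

That leaves the question of sequence for the two bonds at the amide carbon, and here along the path C3-C8 lags behind C3-C4.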